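In `[CH2:5]=[N+:1]=[N-:2].C[C:6]#[C:7]c1ccccc1Cl>>C[C:6]1=[C:7](c2ccccc2Cl)[N:2]=[N:1][CH2:5]1`, two bonds have to be made, C5-C6 and N2-C7, and none is drawn as breaking. C5-N1 drops to a single bond and C6-C7 drops to a double bond. The new ring holds five atoms, C5, N1, N2, C7 and C6, and the methyl group stays on C6. A second reaction, `[CH2:5]=[N+:1]=[N-:2].C[C:6]#[C:7]C(F)F>>C[C:6]1=[C:7](C(F)F)[N:2]=[N:1][CH2:5]1`, uses the same `[CH2:5]=[N+:1]=[N-:2]` and the same atom labels. One thing differs between the two: the group on C7, 2-chlorophenyl in one member and difluoromethyl in the other. The group stands directly on C7, an atom that gains a bond in N2-C7, and next to C6, the atom that gains C5-C6.

Several questions are open. What does the change do to the barrier? How far has N2-C7 come at the transition state in each member, and how far C5-C6? Does the charge on the reacting carbons differ?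

The setting, unless another is named: electronic energy, ωB97M-V/def2-TZVP//B3LYP-D3(BJ)/def2-SVP, the gas phase, with a barrier measured from the complex of the two partners. In the calculation, going from the difluoromethyl member to the 2-chlorophenyl member raises the barrier in electronic energy above the complex of the two partners at ωB97M-V/def2-TZVP//B3LYP-D3(BJ)/def2-SVP in the gas phase by 2.9 kcal/mol, from 19.0 kcal/mol to 21.9 kcal/mol.

Now the two transition states, in each of which the reacting atoms form a ring of five. The bond orders are of Wiberg's kind, in the IAO basis and the charges are IAO charges, at B3LYP-D3(BJ)/def2-SVP. N2-C7 comes up for inspection, then C5-C6, the bond that starts at the neighbouring carbon. What share of its change in bond order has each made, and what charge sits on C5 and N2? The two members are about the same in the share of its change in bond order that C5-C6 has made, the share of its change in bond order that N2-C7 has made, the charge on C5 and the charge on N2, all at the transition state. Which of the two new bonds has come further in the 2-chlorophenyl member? C5-C6 is further along than N2-C7 at the transition state of the 2-chlorophenyl member. Where on the path does the saddle point lie in these two reactions? The transition state is early in both members.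

The atom that carries the group comes next. At C7, the charge on C7 at the transition state of the 2-chlorophenyl member, -0.10 e, is more positive than that at the transition state of the difluoromethyl member, -0.14 e. On its neighbour, the calculation has C6 with a charge of -0.02 e at the transition state of the difluoromethyl member and C6 with a charge of -0.04 e at the transition state of the 2-chlorophenyl member.

The last question concerns the end of the path, the ring itself. For the two products, the calculation has it that the reaction energy in electronic energy between the minima at the two ends of the path at ωB97M-V/def2-TZVP//B3LYP-D3(BJ)/def2-SVP in the gas phase for the difluoromethyl member, -54.7 kcal/mol, is lower than that for the 2-chlorophenyl member, -49.9 kcal/mol.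

A second pair of barriers stands beside those already given. The difluoromethyl member has a barrier for the difluoromethyl member of 17.8 kcal/mol in electronic energy above the complex of the two partners at B3LYP-D3(BJ)/def2-SVP in the gas phase. The 2-chlorophenyl member has a barrier for the 2-chlorophenyl member of 20.0 kcal/mol in electronic energy above the complex of the two partners at B3LYP-D3(BJ)/def2-SVP in the gas phase.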